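Question: for the step `[H]/N=[CH:3]/[CH:1](C)[C:9](N)=O>>C[CH:1]=[C:3]=N.N[CH:9]=O`, which bonds change, and what does the computed barrier say for a next step of its kind?

Answer: C9-H3 has to be made, and C3-H3 and C1-C9 have to be broken. What changes in this step is this: a carbon-hydrogen bond forms, a carbon-carbon bond breaks, a carbon-hydrogen bond breaks and a carbon-carbon single bond becomes a double bond; the class of this step holds steps that start from one molecule, taken from two public data sets and computed anew, that share one pattern of such changes with it. For the class it counts which bonds change and which of them share an atom, nothing else in the molecule; no member has more than 10 non-hydrogen atoms.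

The reactant is one open-chain molecule that holds an imine and a primary amide, with the chain running from C3 through C1 to C9. C3 is the imine carbon: it carries H3 and a double bond to a nitrogen that bears one hydrogen. C1 is bonded to C3 and C9, and it carries a methyl group and one hydrogen. C9 is the amide carbon, with a double bond to oxygen and an amino group. At the saddle point the reacting atoms C1, C3, H3 and C9 form a ring of four atoms. Two molecules come out of the step. In the ketenimine `C[CH:1]=[C:3]=N`, C1-C3 rises to a double bond, and C3 now bears no hydrogen and stands between two double bonds. In the formamide `N[CH:9]=O`, C9 now bears the former H3 where it was bonded to C1.

The geometries come from B3LYP-D3(BJ)/def2-SVP; the barriers, electronic energies in the gas phase, count from the minimum at the reactant end of the path. From M06-2X/def2-TZVP to ωB97M-V/def2-TZVP this step's barrier goes from 94.4 kcal/mol to 94.6 kcal/mol: by +0.2 kcal/mol. Over 309 steps of the class, computed alike, that change has a median of +0.2 kcal/mol; its middle eight tenths run from -1.6 kcal/mol to +1.3 kcal/mol: this step lies inside that span. +0.2 kcal/mol: so small is the class's median move between M06-2X/def2-TZVP and ωB97M-V/def2-TZVP; for a next step of this class computed alike the allowance is what matters, 1.8 kcal/mol around the barrier at M06-2X/def2-TZVP with the median added; eight of ten or more of the counted steps lay inside. With nothing added this step's barriers at M06-2X/def2-TZVP and at ωB97M-V/def2-TZVP lie 0.2 kcal/mol apart; adding the median gives 94.6 kcal/mol and leaves 0.0 kcal/mol: within the allowance. This step is itself among the 309 steps counted.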